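Take the drawing at its word: `COc1cccc(/[CH:6]=[CH:9]/[CH2:2][B:7](F)F)c1>>COc1cccc([C@H:6]([CH:9]=[CH2:2])[B:7](F)F)c1`. On the left, B7 carries two fluorines and stands on the methylene carbon C2. C2 is joined to C9, C9 is double-bonded to C6, and C6 is attached to a benzene ring with a methoxy group meta to the ring carbon that bears C6. On the right, B7 stands on C6, which keeps its ring, and C9 and C2 make up a terminal vinyl group. So B7-C6 forms and B7-C2 breaks, while C9-C6 drops to a single bond and C2-C9 rises to a double bond. The step drawn here, read from left to right, is a 1,3-borotropic shift of an allylboron compound.

From these structures the forecaster reasoned that the empty p orbital on boron would let B7 bridge C2 and C6 in one concerted event through a single saddle point. The forecaster argued that the two fluorines would blunt the Lewis acidity of boron and push the barrier up. The forecaster reasoned that the double bond would lose its conjugation with the ring, so the step would cost energy overall. That cost should make the transition state late. The forecaster expected the loss of B7-C2 to run ahead of the gain of B7-C6. The forecaster guessed a figure for the barrier from these same arguments.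

None of that counts until the path has been followed from the reactant end. Unless something else is named, an energy here is an electronic energy at B3LYP-D3(BJ)/def2-SVP in the gas phase, and a barrier is counted from the minimum at the reactant end of the path. By bond order is meant the Wiberg bond order in the IAO basis, by charge the IAO charge.

How far does B7 stand from C6 on the climb? 24% into the stretch of the path in which the bonds change, the electronic energy at B3LYP-D3(BJ)/def2-SVP in the gas phase stands at 18.1 kcal/mol above the minimum at the reactant end of the path; B7-C6 is 2.29 Å long (bond order 0.16), B7-C2 is 1.58 Å long (0.89).

Where does the transition state lie on the way from C2 to C6? The transition state comes at 55% of the stretch of the path in which the bonds change. The blind forecast that the transition state would be late does not hold: the two forming and breaking bonds have made 53% of their change in bond order at the transition state, on average: by that measure (under 40% early, over 60% late) it is central; where it lies on the way, in per cent of the stretch, is another measure.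

How high is the pass that B7 has to cross? The climb comes out as a 31.3 kcal/mol barrier in electronic energy above the minimum at the reactant end of the path at ωB97M-V/def2-TZVP//B3LYP-D3(BJ)/def2-SVP in the gas phase, beside a 32.5 kcal/mol barrier in electronic energy above the minimum at the reactant end of the path at B3LYP-D3(BJ)/def2-SVP in the gas phase. The blind forecast of 22.0 kcal/mol for the barrier in electronic energy above the minimum at the reactant end of the path at B3LYP-D3(BJ)/def2-SVP in the gas phase lies 10.5 kcal/mol under the calculated value.

Do B7-C6 and B7-C2 change together, or one after the other? B7-C6 is half changed at 52% of the stretch of the path in which the bonds change, and B7-C2 is half changed at 55% of that stretch. The blind forecast that B7-C2 would change before B7-C6 along the path stays open: the calculation does not settle it.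

Past the saddle point, what has become of B7-C2? 97% into the stretch of the path in which the bonds change, the electronic energy at B3LYP-D3(BJ)/def2-SVP in the gas phase stands at 14.7 kcal/mol above the minimum at the reactant end of the path; B7-C6 is 1.57 Å long (bond order 0.90), B7-C2 is 2.52 Å long (0.09). The point at 97% of that stretch is not the path's end: its energy stands 8.6 kcal/mol above the minimum at the product end of the path. The calculation gives a reaction energy of 6.1 kcal/mol in electronic energy between the minima at the two ends of the path at B3LYP-D3(BJ)/def2-SVP in the gas phase.

Does anything along this path split it into stages? The blind forecast that the path would run in one stage holds: the path has a single stage.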